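`C[C:3](=[O:9])[SiH2:1]c1cccc(F)c1`

The bonds to be made and broken, Si1-O9 and Si1-C3, can be read from the labels of the reaction as drawn: `C[C:3](=[O:9])[SiH2:1]c1cccc(F)c1>>C[C:3][O:9][SiH2:1]c1cccc(F)c1`.

The step drawn here, read from left to right, is a 1,2-shift of silicon from carbon to oxygen in an acylsilane.

What stands at the reacting atoms in the reactant? C3 is a carbonyl carbon: it bears a methyl group, a double bond to O9 and a single bond to Si1. O9 is bonded to C3 alone. Si1 bears C3, two hydrogens and an aryl ring, which makes four bonds at silicon.

What is that aryl ring? It is a six-membered benzene ring with one fluorine on it. One further ring carbon lies between the carbon bonded to silicon and the carbon bearing fluorine, so the fluorine stands meta to silicon. The other four ring carbons each carry a hydrogen.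

What has to change among the three labelled atoms? Si1-O9 forms. Si1-C3 breaks. C3-O9 drops to a single bond. The methyl group and the aryl ring have no bond that changes as drawn, and both structures are neutral, with no formal charge on any atom.

What is new in the product? O9 now bridges C3 and Si1. Si1 bears O9 in place of C3, and so still has four bonds. C3 bears the methyl group and O9 and nothing else: it is drawn with two bonds, as a carbene carbon.

Counted from the reactant at its lowest located minimum: electronic energies, gas phase, geometries from B3LYP-D3(BJ)/def2-SVP throughout.

-3.9 kcal/mol: by so much this step's barrier moves from B3LYP-D3(BJ)/def2-SVP, 36.5 kcal/mol, to B3LYP-D3(BJ)/def2-TZVP, 32.6 kcal/mol.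

In its class, 43 steps computed alike, the same change comes to -3.6 kcal/mol in the median and to between -3.9 kcal/mol and -3.2 kcal/mol in eight of ten: this step lies at the lower edge of that span.

Add the class's median to a barrier at B3LYP-D3(BJ)/def2-SVP: in eight of ten or more of these steps the sum lay within 0.4 kcal/mol of the barrier at B3LYP-D3(BJ)/def2-TZVP; on a next step of the class allow for as much.

On this step itself 36.5 kcal/mol with the median added gives 32.9 kcal/mol, 0.3 kcal/mol from the 32.6 kcal/mol at B3LYP-D3(BJ)/def2-TZVP: within that allowance; with nothing added the two barriers lie 3.9 kcal/mol apart; this step is itself among the 43 steps counted.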